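`FC(F)(F)c1ccc([N:9]=[N+:2]=[N-:8])cc1.COC(=O)O[CH:6]=[CH2:4]`

The groups to note at the reacting atoms are the aryl ring on N9 and the carbonate oxygen on C6, in the step as drawn: `FC(F)(F)c1ccc([N:9]=[N+:2]=[N-:8])cc1.COC(=O)O[CH:6]=[CH2:4]>>COC(=O)O[C@@H:6]1[N:8]=[N:2][N:9](c2ccc(C(F)(F)F)cc2)[CH2:4]1`.

The step drawn here, read from left to right, is a 1,3-dipolar cycloaddition of an azide to an alkene.

The azide is `FC(F)(F)c1ccc([N:9]=[N+:2]=[N-:8])cc1`, a chain of three nitrogens, N9, N2 and N8, with a formal plus charge drawn on N2 and a formal minus charge on N8. N9 carries the benzene ring, and that ring has a trifluoromethyl group on the carbon para to N9. N8 is the bare end of the chain, bonded to N2 and nothing else. The alkene is `COC(=O)O[CH:6]=[CH2:4]`, methyl vinyl carbonate, with its double bond between C6 and C4. C6 bears one hydrogen and the oxygen of the carbonate group, whose carbonyl carbon also carries a methoxy group. C4 is a methylene end with two hydrogens and no other group.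

Two bonds form. N9-C4 joins the nitrogen bearing the aryl ring to the methylene end, and N8-C6 joins the bare nitrogen to the carbon bearing the carbonate. In the same step, N9-N2 drops to a single bond and C4-C6 drops to a single bond. At the saddle point the reacting atoms form a ring of five atoms.

The product, `COC(=O)O[C@H:6]1[CH2:4][N:9](c2ccc(C(F)(F)F)cc2)[N:2]=[N:8]1`, has a new five-membered ring of three nitrogens and two carbons, with no formal charges left. C6 now bears the carbonate oxygen, one hydrogen, N8 and C4, and it is drawn as a stereocentre.

Gas phase, electronic energies, barriers from the separated molecules; the geometries come from B3LYP-D3(BJ)/def2-SVP. This step's barrier reads 23.5 kcal/mol at M06-2X/def2-TZVP and 21.3 kcal/mol at ωB97M-V/def2-TZVP, a move by -2.2 kcal/mol. That move has a median of -2.4 kcal/mol in its class (443 steps computed alike) and runs from -2.7 kcal/mol to -1.9 kcal/mol in eight of ten: this step lies inside that span. Add the class's median to a barrier at M06-2X/def2-TZVP: in eight of ten or more of these steps the sum lay within 0.5 kcal/mol of the barrier at ωB97M-V/def2-TZVP; on a next step of the class allow for as much. For this step too the sum came within the allowance: 21.1 kcal/mol, 0.2 kcal/mol from its barrier at ωB97M-V/def2-TZVP.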